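`[N-:1]=[N+:6]=[O:2].C/[CH:7]=[CH:3]\CC#N`

The bonds O2-C7 and N1-C3 have to be made in `[N-:1]=[N+:6]=[O:2].C/[CH:7]=[CH:3]\CC#N>>C[C@H:7]1[O:2][N:6]=[N:1][C@H:3]1CC#N`, and O2-N6 and C7-C3 each drop to a single bond. The step drawn here, read from left to right, is a 1,3-dipolar cycloaddition of nitrous oxide to an alkene. Nitrous oxide is an open chain of three atoms with N6 in the middle; as drawn, N1 carries a negative formal charge, N6 a positive one, and O2 none. The alkene is a chain of five carbons that ends in a cyano group. C7 bears a methyl group and one hydrogen. C3 bears one hydrogen and a methylene group, which links it to the cyano group, and the two substituents stand cis across the double bond. The product is a five-membered ring in the order O2, N6, N1, C3, C7, all of its atoms are formally neutral, and C7 and C3 are drawn as stereocentres. The barriers told here are electronic energies, all at B3LYP-D3(BJ)/def2-SVP; every structure stays as optimised in the gas phase; a solvent model changes the energy alone; a barrier is counted from the separated molecules. From a conductor-like polarizable continuum model of acetonitrile to the SMD (solvation model based on density) continuum model of acetonitrile this step's barrier goes from 22.9 kcal/mol to 21.5 kcal/mol, and the shift is -1.4 kcal/mol. Taking the 284 counted steps of the class together, the same change of model shifts the barrier by -1.5 kcal/mol in the median, and by -1.9 kcal/mol to -1.2 kcal/mol in eight of ten; this step, itself counted, lies within that span. Turning to a further step of this class, the barrier in the conductor-like model of acetonitrile less 1.5 kcal/mol serves as the estimate of the one in the SMD model of acetonitrile; the margin that goes with the estimate is 0.4 kcal/mol, the farthest that the span runs from its median; such a margin leaves each model's own error aside. Worked through for this step, 22.9 kcal/mol less 1.5 kcal/mol equals 21.4 kcal/mol, and the calculation in the SMD model of acetonitrile has 21.5 kcal/mol, a distance of 0.1 kcal/mol, inside the margin; the barrier in the conductor-like model of acetonitrile, left as it is, lies 1.4 kcal/mol from the value computed in the SMD model of acetonitrile.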